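The bonds to be made and broken are read from the drawing `C[N:1](O)[CH:3](C)C.N[CH:9]=[O:5]>>C[N:1](O)[C@@H:9](N)[O:5][CH:3](C)C`. The class of this step gathers steps that start from two molecules, drawn from a public data set and recomputed at one level, in each of which, as here, a carbon-nitrogen bond forms, a carbon-oxygen bond forms, a carbon-nitrogen bond breaks and a carbon-oxygen double bond becomes a single bond. Membership goes by the changing bonds and by which of them share an atom, not by what else the molecules bear; the largest member has 10 non-hydrogen atoms. N1-C9 forms, joining the nitrogen of the hydroxylamine to the carbonyl carbon of formamide. C3-O5 forms, joining the isopropyl carbon of the hydroxylamine to the carbonyl oxygen. C3-N1 breaks, and C9-O5 drops to a single bond. In the hydroxylamine `C[CH:3](C)[N:1](C)O`, N1 carries a methyl group and a hydroxy group besides the isopropyl group, and C3 carries two methyl groups and one hydrogen. In formamide `N[CH:9]=[O:5]`, C9 carries an amino group and one hydrogen besides its double bond to O5. Neither molecule contains a ring as drawn, and neither carries a formal charge. At the saddle point the reacting atoms N1, C3, O5 and C9 form a ring of four atoms. The product is a single molecule, with C9 as a new stereocentre as drawn. C9 now bears N1, O5, the amino group and one hydrogen; O5 links C9 to C3; and N1 bears C9 where C3 stood, next to its methyl and hydroxy groups. The two barriers told here count from the separated molecules; in this class two molecules meet at the saddle point; all at B3LYP-D3(BJ)/def2-SVP, geometries and harmonic frequencies too, as ideal gases at 298.15 K and 1 atm each. A Gibbs free energy of activation adds to the electronic barrier the changes in zero-point energy, thermal enthalpy and, times minus the temperature, entropy. In electronic energy the barrier is 57.6 kcal/mol, in free energy 71.3 kcal/mol: this step's correction comes to +13.7 kcal/mol. Two molecules become one unit at the saddle point, so free motion turns into vibration: the entropy term alone comes to +13.7 kcal/mol. The class is counted over 120 steps: their median correction is +14.0 kcal/mol, and four in five of them fall between +11.8 kcal/mol and +15.4 kcal/mol; the step told here lies inside that range. The rule to carry over: electronic barrier plus 14.0 kcal/mol gives the barrier in free energy, within 2.2 kcal/mol for at least four in five counted steps. For this step the sum is 71.6 kcal/mol, the computed barrier 71.3 kcal/mol: a gap of 0.3 kcal/mol, inside the margin. On the same geometries the more reliable ωB97M-V/def2-TZVP gives this step an electronic barrier of 65.2 kcal/mol.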